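`C=[C:4]=[CH2:2].C[N:6](O)[C:3]#N`

The ring of four reacting atoms at the saddle point, C2, C3, N6 and C4, is where the bonds of this step change: `C=[C:4]=[CH2:2].C[N:6](O)[C:3]#N>>C=[C:4]([CH2:2][C:3]#N)[N:6](C)O`. The class of this step gathers steps that start from two molecules, drawn from a public data set and recomputed at one level, in each of which, as here, a carbon-carbon bond forms, a carbon-nitrogen bond forms, a carbon-nitrogen bond breaks and a carbon-carbon double bond becomes a single bond. In the steps of one class the same bonds change and the same ones share an atom; the members have at most 10 non-hydrogen atoms. The first molecule is allene, a chain of three carbons joined by two double bonds. C4 is its central carbon and bears no hydrogen; C2 is one of its two methylene ends, and the other methylene end carries no label. The second molecule is a cyanamide. Its nitrogen N6 bears three groups: a methyl group, a hydroxyl group and the cyano group, attached through the cyano carbon C3. C3 has a single bond to N6 and a triple bond to the cyano nitrogen. Two bonds form in this step and one breaks. C2-C3 forms, a new bond from the methylene end of allene to the cyano carbon. N6-C4 forms, a new bond from the nitrogen to the central carbon. N6-C3 breaks, and the cyano carbon no longer has any link to N6. C4-C2 drops to a single bond. The product is an open chain in which C2 is a methylene group bearing the cyano group, and C4 bears the nitrogen with its methyl and hydroxyl groups alongside a double bond to the unlabelled methylene end. The two barriers told here count from the separated molecules; in this class two molecules meet at the saddle point; all at B3LYP-D3(BJ)/def2-SVP, geometries and harmonic frequencies too, as ideal gases at 298.15 K and 1 atm each. A Gibbs free energy of activation adds to the electronic barrier the changes in zero-point energy, thermal enthalpy and, times minus the temperature, entropy. +12.1 kcal/mol: that is the correction of this step, whose barrier is 40.6 kcal/mol in electronic energy and 52.7 kcal/mol in free energy. Taken alone the entropy term amounts to +12.0 kcal/mol; joining two freely moving molecules into one unit at the saddle point trades translation and rotation for vibration. Four in five of 210 counted steps of the class show a correction from +12.6 kcal/mol to +15.5 kcal/mol, median +14.1 kcal/mol; this step's correction lies under that range. To estimate a further step of this class, add 14.1 kcal/mol to its electronic barrier and expect to be within 1.5 kcal/mol, as for at least four in five counted steps. Tried on this step: 40.6 kcal/mol and 14.1 kcal/mol add up to 54.7 kcal/mol; the calculation gives 52.7 kcal/mol: 2.0 kcal/mol off, outside the margin.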